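Student: How high is the barrier of this step, and which number should I quote?

Tutor: Start with the drawing, `C[C@@H:3]1[N:6]=[N:1][CH2:5][CH:8]=[C:7]1C1CC1>>C/[CH:3]=[C:7](\C1CC1)[CH:8]=[CH2:5].[N:6]#[N:1]`. The reactant is a six-membered ring. C3 carries a methyl group and sits next to N6. C5 is a methylene end next to N1. C7 carries the cyclopropyl group and is doubly bonded to C8, while N6 and N1 are doubly bonded to each other. Reading across the arrow, C3-N6 and C5-N1 break. C3-C7 rises to a double bond, C8-C5 rises to a double bond, C7-C8 drops to a single bond, and N1-N6 ends as the triple bond of dinitrogen.

As drawn, from left to right, this step is a retro-Diels-Alder loss of dinitrogen from a 3,6-dihydropyridazine to a diene.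

From the structures one would expect six electrons to move around the ring in a thermally allowed step. The methyl and cyclopropyl groups should help a little by stabilising the developing diene. The forecaster expected this loss of nitrogen to run readily near room temperature. The forecaster reasoned that a barrier in electronic energy should lie a bit above a free energy of activation. For the energy of the whole step, the forecaster reasoned that the new nitrogen triple bond should outweigh the two carbon-nitrogen single bonds and the pi bond lost. It also reasoned that the new conjugated diene should add to the energy released.

Now to your question. The height of one saddle point can be quoted as several numbers, all of them correct, and each needs its terms stated. Here are the terms we will use: the level is ωB97M-V/def2-TZVP//B3LYP-D3(BJ)/def2-SVP in the gas phase and the energies are given in electronic energy, unless something else is named; a barrier is counted from the reactant at its lowest located minimum. On those terms the step has a barrier in electronic energy above the reactant at its lowest located minimum at ωB97M-V/def2-TZVP//B3LYP-D3(BJ)/def2-SVP in the gas phase that comes to 12.9 kcal/mol.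

The blind forecast of 25.0 kcal/mol for the barrier in electronic energy above the reactant at its lowest located minimum at ωB97M-V/def2-TZVP//B3LYP-D3(BJ)/def2-SVP in the gas phase was 12.1 kcal/mol too high.

Next, keep the geometries and change only the method behind the energies. On the geometries optimised at B3LYP-D3(BJ)/def2-SVP, the saddle point's and those of the minima on both sides, the barrier in electronic energy above the reactant at its lowest located minimum in the gas phase comes to 9.8 kcal/mol at B3LYP-D3(BJ)/def2-SVP, 8.0 kcal/mol at B3LYP-D3(BJ)/def2-TZVP, 12.5 kcal/mol at M06-2X/6-31G(d), 11.9 kcal/mol at M06-2X/def2-TZVP and 12.9 kcal/mol at ωB97M-V/def2-TZVP.

Each of these can also be set against the method that produced the geometries. Set against B3LYP-D3(BJ)/def2-SVP, B3LYP-D3(BJ)/def2-TZVP//B3LYP-D3(BJ)/def2-SVP lowers the barrier, counted from the reactant at its lowest located minimum, by 1.7 kcal/mol, both in electronic energy in the gas phase. For the two remaining comparisons, set against B3LYP-D3(BJ)/def2-SVP, M06-2X/6-31G(d)//B3LYP-D3(BJ)/def2-SVP raises the barrier, counted from the reactant at its lowest located minimum, by 2.7 kcal/mol, both in electronic energy in the gas phase, and set against B3LYP-D3(BJ)/def2-SVP, M06-2X/def2-TZVP//B3LYP-D3(BJ)/def2-SVP raises the barrier, counted from the reactant at its lowest located minimum, by 2.1 kcal/mol, both in electronic energy in the gas phase.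

The medium comes last, with two continuum solvents and two models for each. Going from the gas phase to a conductor-like polarizable continuum model of acetonitrile at B3LYP-D3(BJ)/def2-SVP, in electronic energy, raises the barrier, counted from the reactant at its lowest located minimum, by 2.0 kcal/mol, and going from the gas phase to the SMD (solvation model based on density) continuum model of acetonitrile at B3LYP-D3(BJ)/def2-SVP, in electronic energy, raises the barrier, counted from the reactant at its lowest located minimum, by 2.6 kcal/mol. With the other solvent, going from the gas phase to a conductor-like polarizable continuum model of toluene at B3LYP-D3(BJ)/def2-SVP, in electronic energy, raises the barrier, counted from the reactant at its lowest located minimum, by 1.1 kcal/mol, and going from the gas phase to the SMD (solvation model based on density) continuum model of toluene at B3LYP-D3(BJ)/def2-SVP, in electronic energy, raises the barrier, counted from the reactant at its lowest located minimum, by 1.4 kcal/mol.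

And where does the step lead? The calculation gives a reaction energy in electronic energy between the minima at the two ends of the path at ωB97M-V/def2-TZVP//B3LYP-D3(BJ)/def2-SVP in the gas phase that comes to -33.4 kcal/mol. Beside it stands a reaction energy in electronic energy between the minima at the two ends of the path at B3LYP-D3(BJ)/def2-SVP in the gas phase that comes to -29.2 kcal/mol. Now let dinitrogen drift away from the diene. The closing figure is a reaction energy in electronic energy between the separate, relaxed molecules of the two sides at ωB97M-V/def2-TZVP//B3LYP-D3(BJ)/def2-SVP in the gas phase that comes to -34.5 kcal/mol.

The blind forecast of -46.0 kcal/mol for the reaction energy in electronic energy between the separate, relaxed molecules of the two sides at ωB97M-V/def2-TZVP//B3LYP-D3(BJ)/def2-SVP in the gas phase was 11.5 kcal/mol too low.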